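`[cH:2]1[cH:6][cH:8][n:3][n:4][cH:1]1.COC(=O)[C:10](CO)=[CH2:5]>>COC(=O)[C@:10]1(CO)[C@@H:1]2[CH:2]=[CH:6][C@@H:8]([N:3]=[N:4]2)[CH2:5]1`

`[cH:2]1[cH:6][cH:8][n:3][n:4][cH:1]1.CC[C:10](C(=O)OC)=[CH2:5]>>CC[C@@:10]1(C(=O)OC)[C@@H:1]2[CH:2]=[CH:6][C@@H:8]([N:3]=[N:4]2)[CH2:5]1`

Taken from left to right as drawn, each of the two reactions is a Diels-Alder reaction of an azine with an alkene or allene.

One group is swapped between the two reactions: the hydroxymethyl member has a hydroxymethyl group on C10 of the alkene, and the ethyl member has an ethyl group there. On the left-hand side of each reaction stand two molecules. One is common to both members: `[cH:2]1[cH:6][cH:8][n:3][n:4][cH:1]1`, a six-membered ring of four carbons, C1, C2, C6 and C8, and two adjacent nitrogens, N3 and N4. The other is the alkene, `[CH2:5]=[C:10](CO)C(=O)OC` in the hydroxymethyl member and `[CH2:5]=[C:10](CC)C(=O)OC` in the ethyl member, with a methylene end, C5, double-bonded to C10, and a methyl ester group on C10. On the right-hand side stands one bridged molecule, `COC(=O)[C@@:10]1(CO)[CH2:5][C@H:8]2[CH:6]=[CH:2][C@@H:1]1[N:4]=[N:3]2` in the hydroxymethyl member and `CC[C@:10]1(C(=O)OC)[CH2:5][C@H:8]2[CH:6]=[CH:2][C@@H:1]1[N:4]=[N:3]2` in the ethyl member. Its bridgeheads, C1 and C8, are joined by three two-atom bridges: C2 and C6, N3 and N4, C10 and C5. In both members, two bonds form, C8-C5 and C1-C10, and no bond breaks. C5-C10 drops to a single bond, while N3-N4 and C2-C6 each rise to a double bond. On the right-hand side, C8-N3, N4-C1, C6-C8 and C2-C1 are single bonds. The changed group sits directly on C10, an atom whose bonds change: on the left-hand side C10 is an alkene carbon, and on the right-hand side it is a ring carbon bonded to C1 and C5.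

Neither kind of energy has structures of its own: structures and harmonic frequencies are those of B3LYP-D3(BJ)/def2-SVP; for both members the reaction energy is taken between the separate, relaxed molecules of the two sides, right-hand side less left-hand side; which member has the lower, that is the more negative, reaction energy is said only for differences above 1.0 kcal/mol; the level B3LYP-D3(BJ)/def2-SVP and the gas phase are common to the four reaction energies; each free energy is that of ideal gases at 1 atm and 298.15 K; a product that is one molecule has less free motion than the two reactants had, and only the free energy counts that loss of entropy.

For the reaction energy in electronic energy the calculation returns -8.4 kcal/mol for the hydroxymethyl member and -7.1 kcal/mol for the ethyl member; the two differ by 1.3 kcal/mol, with the hydroxymethyl member the lower.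

The hydroxymethyl member has a reaction energy of 8.9 kcal/mol in free energy, the ethyl member one of 10.2 kcal/mol; the difference comes to 1.3 kcal/mol, and the lower value belongs to the hydroxymethyl member.

The ethyl member's reaction energy less the hydroxymethyl member's equals the energy of an exchange on paper, in which the ethyl member's reaction runs forwards and the hydroxymethyl member's backwards.

The hydroxymethyl member's reaction energy shifts by +17.3 kcal/mol between electronic energy and free energy; the ethyl member's shifts by +17.3 kcal/mol; the difference is +1.3 kcal/mol both times: unchanged to the tenth.

From 277 reactions of this class 319 pairs were formed and counted: the median sizes are 18.9 kcal/mol for the shift of a reaction energy and 0.6 kcal/mol for the change of a difference; in eight pairs out of ten the change stays at 1.1 kcal/mol or less; ranking is possible in electronic energy for 233 pairs: in free energy the ranking comes out the same in 213, opposite in none, too close to call in 20; this pair is one of the pairs counted for the class.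

In the case of one more pair from this class, estimate the difference in free energy by the one in electronic energy; eight times out of ten the two lie within 1.1 kcal/mol; the ranking is kept in 213 of 233 ranked pairs; one reaction energy alone shifts by 18.9 kcal/mol in the median, at least double the 0.6 kcal/mol of a difference; whether the harmonic treatment is right in itself, these counts do not say.

The rule holds exactly here: the difference is the same to the tenth at both settings; the ranking is the same both times: the hydroxymethyl member lies lower in electronic energy and in free energy.

How often such an estimate holds was counted on some computed cases of the class; for further cases it may hold less often.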